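A: On the left of `C/[N:8]=[C:6](C)/[CH:7]=[C:4](/C)[O:9][C:2](=O)c1ccncc1>>C[N:8](/[C:6](C)=[CH:7]\[C:4](C)=[O:9])[C:2](=O)c1ccncc1`, N8 bears a methyl group and a double bond to C6, which bears another methyl group. C7, with its one hydrogen, joins C6 by a single bond and C4 by a double bond. C4 bears a third methyl group and O9, and O9 carries C2, the carbonyl carbon of the acyl group with its pyridine ring.

B: And on the right?

A: C2 sits on N8, and O9 is a ketone oxygen on C4. N8-C2 forms and O9-C2 breaks. C6-C7 rises to a double bond, and so does C4-O9. N8-C6 drops to a single bond, as does C7-C4.

B: What class of step is that?

A: The step drawn here, read from left to right, is a 1,5-shift of an acyl group from oxygen to nitrogen.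

B: How hard should it be, from the structures alone?

A: The forecaster reasoned that the lone pair on N8 would be available for attack. It thought the pyridine ring would make C2 more electrophilic. The forecaster judged that the conjugated chain would add little cost.

B: Where should the main cost lie?

A: That should be the tetrahedral centre at C2, with nothing to stabilise separated charge.

B: And the energy of the step?

A: The forecaster argued that an amide and a conjugated ketone would be a gain over an enol ester and an imine. It thought delocalisation from the nitrogen into the C4 carbonyl would add to that gain, and that the imide-like nitrogen would offset it slightly. It expected a clearly downhill step.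

B: Now the calculation. What are its terms?

A: The level is ωB97M-V/def2-TZVP//B3LYP-D3(BJ)/def2-SVP in the gas phase and the energies are given in electronic energy, unless something else is named; a barrier is counted from the reactant at its lowest located minimum.

B: How high is the climb?

A: The calculation gives a barrier of 6.2 kcal/mol in electronic energy above the reactant at its lowest located minimum at ωB97M-V/def2-TZVP//B3LYP-D3(BJ)/def2-SVP in the gas phase. The blind forecast of 25.0 kcal/mol for the barrier in electronic energy above the reactant at its lowest located minimum at ωB97M-V/def2-TZVP//B3LYP-D3(BJ)/def2-SVP in the gas phase lies 18.8 kcal/mol over the calculated value.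

B: What is the next kind of energy?

A: Zero-point energy is the vibrational energy that a molecule keeps even at absolute zero. With that term the saddle point stands at a barrier of 6.1 kcal/mol in electronic energy with zero-point energy above the reactant at its lowest located minimum at ωB97M-V/def2-TZVP//B3LYP-D3(BJ)/def2-SVP in the gas phase.

B: Enthalpy?

A: Enthalpy comes to a barrier of 5.4 kcal/mol in enthalpy above the reactant at its lowest located minimum at ωB97M-V/def2-TZVP//B3LYP-D3(BJ)/def2-SVP in the gas phase.

B: And free energy?

A: The harmonic treatment yields a barrier of 7.6 kcal/mol in free energy (harmonic, 1 atm) above the reactant at its lowest located minimum at ωB97M-V/def2-TZVP//B3LYP-D3(BJ)/def2-SVP in the gas phase. Going from electronic energy to free energy (harmonic, 1 atm) at B3LYP-D3(BJ)/def2-SVP in the gas phase raises the barrier, counted from the reactant at its lowest located minimum, by 1.4 kcal/mol.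

B: What about the low modes?

A: Their treatment brings us to a barrier of 7.0 kcal/mol in free energy (low modes after Grimme, 1 atm) above the reactant at its lowest located minimum at ωB97M-V/def2-TZVP//B3LYP-D3(BJ)/def2-SVP in the gas phase.

B: And the standard state?

A: With that change the harmonic route has a barrier of 7.6 kcal/mol in free energy (harmonic, 1 M) above the reactant at its lowest located minimum at ωB97M-V/def2-TZVP//B3LYP-D3(BJ)/def2-SVP in the gas phase. The low-mode route has a barrier of 7.0 kcal/mol in free energy (low modes after Grimme, 1 M) above the reactant at its lowest located minimum at ωB97M-V/def2-TZVP//B3LYP-D3(BJ)/def2-SVP in the gas phase.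

B: From where else can the count start?

A: The minimum at the reactant end of the path is a starting point of its own, with a barrier of 6.2 kcal/mol in electronic energy above the minimum at the reactant end of the path at ωB97M-V/def2-TZVP//B3LYP-D3(BJ)/def2-SVP in the gas phase.

B: Where does the step lead?

A: The path has a -6.3 kcal/mol reaction energy in electronic energy between the minima at the two ends of the path at ωB97M-V/def2-TZVP//B3LYP-D3(BJ)/def2-SVP in the gas phase. Its ends also show a -6.6 kcal/mol reaction energy in electronic energy between the minima at the two ends of the path at B3LYP-D3(BJ)/def2-SVP in the gas phase. The step has a -9.4 kcal/mol reaction energy in electronic energy between the separate, relaxed molecules of the two sides at ωB97M-V/def2-TZVP//B3LYP-D3(BJ)/def2-SVP in the gas phase. The blind forecast of -18.0 kcal/mol for the reaction energy in electronic energy between the separate, relaxed molecules of the two sides at ωB97M-V/def2-TZVP//B3LYP-D3(BJ)/def2-SVP in the gas phase lies 8.6 kcal/mol under the calculated value.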